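The forecaster had the drawn structures, the bonds that change, the level and the medium before it, and no number of the calculation. The reaction as drawn is `COC(=O)C[C:7]#[N+:8][S-:6].CO[C:9](C)=[CH2:2]>>COC(=O)C[C:7]1=[N:8][S:6][CH2:2][C@:9]1(C)OC`. The step drawn here, read from left to right, is a 1,3-dipolar cycloaddition of a nitrile sulfide to an alkene. Partner A is `COC(=O)C[C:7]#[N+:8][S-:6]`, which bears S6, C7 and N8, and partner B is `[CH2:2]=[C:9](C)OC`, which bears C2 and C9. In partner A, S6 is drawn with a formal negative charge and N8 with a formal positive charge. C7 carries a methylene group that bears the ester group. In partner B, C9 carries a methyl group and a methoxy group, and C2 is a terminal methylene. C7-C9 and S6-C2 are the two new bonds. C9-C2 drops to a single bond, and C7-N8, drawn as a triple bond in partner A, is drawn as a double bond in the product. The product holds a five-membered ring.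

The forecaster reasoned that the methoxy group on C9 should push electron density onto C2. The forecaster reasoned that C2 would then be the nucleophilic end of partner B. It reasoned that the large and soft sulfur at S6 should make S6-C2 the more developed bond at the saddle point. The forecaster expected the rehybridization of C9 toward a tetrahedral geometry to keep C7-C9 long. Sulfur bonds were thought to be intrinsically long, and the forecaster expected S6-C2 to be numerically large all the same. It expected C7-C9 to be the longer of the two. Neither forming bond should be close to its final length, so the forecaster pictured a central saddle point. The forecaster judged the nitrile sulfide a reactive partner and expected a cost in entropy from bringing the two fragments together. From these two points it reasoned toward one figure for the barrier.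

The calculated path can now be read from the saddle point outward. Along the path the bonds change in one stage. The carbon-carbon contact comes up for inspection now. The optimised structure has C7-C9 at 2.19 Å at the transition state. The forecast of 2.60 Å for C7-C9 came out 0.41 Å too long. The product has C7-C9 at 1.54 Å at the product end of the path. The sulfur end of the ring comes next, with S6-C2 at 2.68 Å at the transition state. The forecast of 2.40 Å for S6-C2 came out 0.28 Å too short. The product has S6-C2 at 1.84 Å at the product end of the path. Motion along the path appears in a single imaginary frequency of 411i cm-1, and of the stretching of the two forming bonds in the imaginary mode, C7-C9 makes up 76%.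

How far have the bonds come? By bond order is meant the Wiberg bond order in the IAO basis, by charge the IAO charge, at B3LYP-D3(BJ)/def2-SVP. The saddle point carries C7-C9 with a bond order of 0.31 at the transition state and S6-C2 with a bond order of 0.31. Within the partners the calculation has C7-N8 with a bond order of 2.13 and C9-C2 with a bond order of 1.50. C7-C9 has covered 34% of the way to its product bond order, and S6-C2 has covered 31% of the way to its product bond order. The step has a synchronicity of 0.97 at the transition state. On average the two forming bonds stand at 32% of their change in bond order at the transition state. The blind forecast that the transition state would be central does not hold: the saddle point is early.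

Where does the charge stand at the sulfur-carbon contact? S6 carries -0.12 e on S6 at the reactant end of the path and 0.04 e on S6 at the transition state. C2 carries -0.41 e on C2 at the reactant end of the path and -0.34 e on C2 at the transition state.

The energies come last. Energies are given in free energy (low modes after Grimme, 1 atm) at M06-2X/def2-TZVP//B3LYP-D3(BJ)/def2-SVP in the gas phase, unless something else is named, and a barrier is counted from the complex of the two partners. Across the frontier orbitals, the gap from the HOMO of partner A to the LUMO of partner B at B3LYP-D3(BJ)/def2-SVP, 6.8 eV, is larger than the gap from the HOMO of partner B to the LUMO of partner A at B3LYP-D3(BJ)/def2-SVP, 5.6 eV. What do the partners pay to reach this geometry? The electronic distortion energy of partner A at B3LYP-D3(BJ)/def2-SVP in the gas phase, 20.9 kcal/mol, is larger than that of partner B, 9.8 kcal/mol. The 20.9 kcal/mol of electronic energy to distort partner A, the 9.8 kcal/mol of electronic energy to distort partner B and the electronic interaction energy of -21.7 kcal/mol between them add up to the barrier of 9.0 kcal/mol in electronic energy above the separated molecules at B3LYP-D3(BJ)/def2-SVP in the gas phase. Over the whole path the step shows a reaction energy of -28.3 kcal/mol in free energy (low modes after Grimme, 1 atm) between the minima at the two ends of the path at M06-2X/def2-TZVP//B3LYP-D3(BJ)/def2-SVP in the gas phase. How high is the climb? The calculation gives a barrier of 25.8 kcal/mol in free energy (low modes after Grimme, 1 atm) above the complex of the two partners at M06-2X/def2-TZVP//B3LYP-D3(BJ)/def2-SVP in the gas phase. The blind forecast of 22.0 kcal/mol for the barrier in free energy (low modes after Grimme, 1 atm) above the complex of the two partners at M06-2X/def2-TZVP//B3LYP-D3(BJ)/def2-SVP in the gas phase came out 3.8 kcal/mol too low.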